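`C/[CH:3]=[S+:4]/[O-:5].COC(=O)C[C:7]#[CH:9]`

Two bonds have to be made in this case, C3-C9 and O5-C7, and none has to be broken outright. C3-S4 drops to a single bond, and C9-C7, a triple bond on the left, is a double bond on the right. The drawn reaction sets out the atoms involved: `C/[CH:3]=[S+:4]/[O-:5].COC(=O)C[C:7]#[CH:9]>>COC(=O)C[C:7]1=[CH:9][C@@H:3](C)[S:4][O:5]1`. The step drawn here, read from left to right, is a 1,3-dipolar cycloaddition of a sulfine (a thiocarbonyl oxide) to an alkyne. This sulfine has two forms, and this step starts from the one with the larger group on carbon across from the oxygen; its barrier and reaction energy count from that form alone.

On the left, C3 carries the methyl group and one hydrogen and is double-bonded to S4, which bears a formal positive charge. S4 is singly bonded to O5, which bears a formal negative charge. The three atoms C3, S4 and O5 form the dipole of the sulfine. In the alkyne, C9 is the terminal carbon with its hydrogen, and C7 holds the methylene group that leads to the ester group. On the right both formal charges are gone, and C3, S4, O5, C7 and C9 stand in a five-membered ring in that sequence, with C3 as a stereocentre. S4-O5 is drawn as a single bond on both sides. C3 joins C9 and O5 joins C7, so each end of the three-atom unit meets one end of the alkyne.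

What the structures leave open is how the energy and the bonds run along the path, and that takes the calculation. Here the level is B3LYP-D3(BJ)/def2-SVP in the gas phase, energies are told in electronic energy and a barrier is measured from the complex of the two partners, save where something else is named. The bond orders are of Wiberg's kind, in the IAO basis and the charges are IAO charges.

The atoms to watch are C3 and C9 on one side and O5 and C7 on the other: at 1% of the stretch of the path in which the bonds change, the electronic energy at B3LYP-D3(BJ)/def2-SVP in the gas phase is 11.3 kcal/mol above the complex of the two partners, with C3-C9 at 2.59 Å (bond order 0.06), O5-C7 at 2.61 Å (0.05). Where does the transition state lie? The transition state comes at 35% of the stretch of the path in which the bonds change. How high is the saddle point above the complex? The calculation finds a 20.6 kcal/mol barrier above the complex of the two partners, in electronic energy at B3LYP-D3(BJ)/def2-SVP in the gas phase. Beside it stands a 27.5 kcal/mol barrier above the complex of the two partners, in electronic energy at ωB97M-V/def2-TZVP//B3LYP-D3(BJ)/def2-SVP in the gas phase. How far have the two forming bonds come at that point? At the transition state the two forming bonds stand, on average, at 31% of their change in bond order; under 40% counts as early and over 60% as late, so it is early; the per cent of the stretch measures something else, the place on the way. Do C3-C9 and O5-C7 change together or one after the other? Along the path C3-C9 changes before O5-C7. C3-C9 reaches half of its change at 41% of the stretch of the path in which the bonds change, while O5-C7 reaches half of its change at 58% of that stretch. Along the path the bonds change in one stage.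

The same pairs of atoms, C3 with C9 and O5 with C7, are the ones to read again at the next point: at 74% of the stretch of the path in which the bonds change, the electronic energy at B3LYP-D3(BJ)/def2-SVP in the gas phase is 9.6 kcal/mol below the complex of the two partners, with C3-C9 at 1.64 Å (bond order 0.92), O5-C7 at 1.83 Å (0.73). At 74% of that stretch the path is not yet at its end: the energy there lies 45.1 kcal/mol above the minimum at the product end of the path. The step has a reaction energy that comes to -54.7 kcal/mol between the minima at the two ends of the path, in electronic energy at B3LYP-D3(BJ)/def2-SVP in the gas phase. A basis as small as def2-SVP describes oxidised sulfur poorly. On the same geometries the more reliable ωB97M-V/def2-TZVP gives this step a reaction energy of -46.0 kcal/mol.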